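The forecaster had the drawing, the list of bonds that change, the level and the medium, and it had no number from the calculation. The step as drawn is `C[C@@H]1[CH2:4][C@@H:6]1[C@@H:3](C)[OH:8]>>C[C@@H]1[CH2:4][C@@H:3](C)[CH:6]1[OH:8]`. On the left stands a three-membered ring with a methyl group on one carbon. C6 of that ring carries a side chain, and the side-chain carbon C3 bears a methyl group and the hydroxyl oxygen O8. On the right the ring has four atoms, C3 sits in it with its methyl group, and O8 sits on C6. So C6-C4 breaks, C3-O8 breaks, C3-C4 forms and O8-C6 forms, all in the same step.

The forecaster reasoned that this would be a neutral exchange with no charged intermediate and no outside help. It thought that the exchange would have to pass through a compact arrangement, with C4 and O8 both bridging C3 and C6. It reasoned that oxygen would be a poor bridging partner, since it would have to use a lone pair to bond to C6 while its bond to C3 was still partly intact. The forecaster argued that the ring change would give only a small driving force, which could do little to pull the barrier down. The forecaster inferred its barrier from these costs. It also reasoned that the bonds that break and form would be alike in kind and that the overall energy change would be small. It concluded that the transition state should be central. It expected C3-C4 and C6-C4 to be stretched to about the same degree, with the breaking bond slightly shorter than the forming one.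

Now to the calculation, where energies are given in electronic energy at ωB97M-V/def2-TZVP//B3LYP-D3(BJ)/def2-SVP in the gas phase, unless something else is named, and a barrier is counted from the minimum at the reactant end of the path. For the whole step it gives a -3.6 kcal/mol reaction energy in electronic energy between the minima at the two ends of the path at ωB97M-V/def2-TZVP//B3LYP-D3(BJ)/def2-SVP in the gas phase. With the saddle point and the minima on both sides kept as optimised at B3LYP-D3(BJ)/def2-SVP, the barrier in electronic energy above the minimum at the reactant end of the path in the gas phase comes to 89.3 kcal/mol at B3LYP-D3(BJ)/def2-SVP, 98.6 kcal/mol at M06-2X/def2-TZVP and 94.1 kcal/mol at ωB97M-V/def2-TZVP. The blind forecast of 62.0 kcal/mol for the barrier in electronic energy above the minimum at the reactant end of the path at ωB97M-V/def2-TZVP//B3LYP-D3(BJ)/def2-SVP in the gas phase lies 32.1 kcal/mol under the calculated value.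

The climb passes through a transition state with a single imaginary frequency of 820i cm-1. O8-C6 makes up 40% of the stretching of the four forming and breaking bonds in the imaginary mode, and C6-C4 makes up 30% of the stretching of the four forming and breaking bonds in the imaginary mode. The carbon-carbon bond being made finishes with C3-C4 measuring 1.55 Å at the product end of the path, and the optimised structure has C3-C4 measuring 2.41 Å at the transition state. The forecast of 2.10 Å for C3-C4 is 0.31 Å shorter than the calculated value. The ring bond being broken begins with C6-C4 measuring 1.51 Å at the reactant end of the path and comes to C6-C4 measuring 2.00 Å at the transition state. The forecast of 1.98 Å for C6-C4 is 0.02 Å shorter than the calculated value and counts as a hit. On the oxygen side, the departing bond begins with C3-O8 measuring 1.42 Å at the reactant end of the path and comes to C3-O8 measuring 2.13 Å at the transition state. The arriving bond shows O8-C6 measuring 1.94 Å and finishes with O8-C6 measuring 1.40 Å at the product end of the path.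

Bond orders are Wiberg bond orders in the IAO basis and charges are IAO charges, at B3LYP-D3(BJ)/def2-SVP. The oxygen carries -0.54 e on O8 at the reactant end of the path and then -0.70 e on O8 at the transition state. Its new partner carries -0.14 e on C6 at the reactant end of the path and then 0.04 e on C6 at the transition state. Take the two breaking bonds: the bond order of C6-C4 at the transition state, 0.33, and that of C3-O8, 0.30, are about the same. For the two forming bonds, the bond order of C3-C4 at the transition state, 0.32, and that of O8-C6, 0.36, are about the same. In terms of progress, C6-C4 has covered 67% of the way to its product bond order at the transition state, and C3-O8 has covered 72% of the way to its product bond order. C3-C4 has covered 32% of the way to its product bond order, and O8-C6 has covered 34% of the way to its product bond order. Along the path C3-O8 changes before O8-C6, and along the path C6-C4 changes before C3-C4. Along the path the bonds change in one stage. The four forming and breaking bonds have made 51% of their change in bond order on average at the transition state. The blind forecast that the transition state would be central holds: the transition state is central.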